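`c1ccc([C:8]([CH:10]=[C:9]=[O:5])=[O:2])cc1.COC(=O)[CH:1]=[O:4]>>COC(=O)[C@H:1]1[O:2][C:8](c2ccccc2)=[CH:10][C:9](=[O:5])[O:4]1`

`c1ccc([C:8]([CH:10]=[C:9]=[O:5])=[O:2])cc1.C[CH:1]=[O:4]>>C[C@H:1]1[O:2][C:8](c2ccccc2)=[CH:10][C:9](=[O:5])[O:4]1`

Each of the two reactions drawn here, read from left to right, is a [4+2] cycloaddition of an alpha-oxoketene with a carbonyl compound to a 1,3-dioxin-4-one.

What stays the same in the methoxycarbonyl member and the methyl member is the alpha-oxoketene `c1ccc([C:8]([CH:10]=[C:9]=[O:5])=[O:2])cc1`. Its ketone carbon C8 carries a phenyl ring and the oxygen O2, and it is joined through C10, which bears one hydrogen, to the ketene carbon C9 with its oxygen O5. The partner in each case is an aldehyde, with C1 as its carbonyl carbon and O4 as its carbonyl oxygen: `COC(=O)[CH:1]=[O:4]` in the methoxycarbonyl member and `C[CH:1]=[O:4]` in the methyl member.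

In both reactions two bonds form: O2-C1, from the ketone oxygen to the aldehyde carbon, and C9-O4, from the ketene carbon to the aldehyde oxygen. No connection between labelled atoms is lost. As drawn, C1-O4, O2-C8 and C10-C9 each drop to a single bond, while C8-C10 rises to a double bond.

The one group that is changed stands directly on C1, an atom that gains a bond: a methoxycarbonyl group in one member, a methyl group in the other.

The products are `COC(=O)[C@H:1]1[O:2][C:8](c2ccccc2)=[CH:10][C:9](=[O:5])[O:4]1` and `C[C@H:1]1[O:2][C:8](c2ccccc2)=[CH:10][C:9](=[O:5])[O:4]1`. Each contains a six-membered ring. That ring runs through C1, O2, C8, C10, C9 and O4, with O5 as a carbonyl oxygen on C9, the phenyl ring on C8, and the changed group on C1.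

At 1.0 kcal/mol or less a gap counts as too close to call; the kind of energy and the medium stay the same throughout: electronic energy, in the gas phase; the geometries come from B3LYP-D3(BJ)/def2-SVP for both levels; both members' barriers are counted from the separated molecules.

The methoxycarbonyl member comes to a barrier of 6.3 kcal/mol at M06-2X/def2-TZVP, the methyl member to one of 5.0 kcal/mol; the methyl member's is the lower by 1.3 kcal/mol.

At ωB97M-V/def2-TZVP the barrier is 4.5 kcal/mol for the methoxycarbonyl member and 3.9 kcal/mol for the methyl member: the two lie 0.6 kcal/mol apart, too close to call.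

Between M06-2X/def2-TZVP and ωB97M-V/def2-TZVP the two barriers move by -1.8 kcal/mol (the methoxycarbonyl member) and -1.1 kcal/mol (the methyl member); with its sign, as the methyl member's barrier less the methoxycarbonyl member's, the gap reads -1.3 kcal/mol and then -0.6 kcal/mol: a move of 0.7 kcal/mol.

Over 628 counted pairs, made of 377 reactions of this class, barriers move by 1.3 kcal/mol in the median, gaps by 0.3 kcal/mol, each taken without its sign; in eight of ten pairs the gap moves by 0.6 kcal/mol at most; among the 302 pairs with a called gap at M06-2X/def2-TZVP the order is the same at ωB97M-V/def2-TZVP for 245, the other way round for none and too close to call for 57; this pair is one of those counted.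

As for a further pair of this class, the estimate of the gap at ωB97M-V/def2-TZVP is the gap at M06-2X/def2-TZVP, to within 0.6 kcal/mol in eight cases of ten; a single barrier is another matter: its median move, 1.3 kcal/mol, is at least twice the gap's, 0.3 kcal/mol; none of these numbers says how accurate either level is.

For this pair the gap's move is 0.7 kcal/mol: beyond the 0.6 kcal/mol that covers eight cases of ten; and the order that is called at M06-2X/def2-TZVP cannot be called at ωB97M-V/def2-TZVP.

How often such an estimate holds was counted on some computed cases of the class; for further cases it may hold less often.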